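`C/[N+:4]([CH2-:9])=[CH:3]/C.CO[CH:7]=[CH2:6]>>CO[C@@H:7]1[CH2:9][N:4](C)[C@@H:3](C)[CH2:6]1`

`C/[N+:4]([CH2-:9])=[CH:3]/[C:2](C)=O.CO[CH:7]=[CH2:6]>>CO[C@H:7]1[CH2:9][N:4](C)[C@H:3]([C:2](C)=O)[CH2:6]1`

The pair shown is made of two reactions of a single class: from left to right as drawn, a 1,3-dipolar cycloaddition of an azomethine ylide to an alkene each time.

The methyl member and the acetyl member have the same alkene on the left-hand side, with its double bond C6-C7 and a methoxy group on C7. The second molecule on that side is, in each member, an azomethine ylide: N4 carries a positive formal charge and a methyl group, is double-bonded to C3, and is single-bonded to the methylene end C9, which carries a negative formal charge. The right-hand side of each member is one molecule, a saturated five-membered ring of N4, C3, C6, C7 and C9, in which the formal charges are gone. Its new bonds are C3-C6 and C9-C7, two in each member. C3-N4 and C6-C7, drawn double on the left-hand side, are drawn single on the right-hand side. The changed group sits on C3: a methyl group in the methyl member, and an acetyl group, joined through its carbonyl carbon C2, in the acetyl member. On both sides of each reaction the group is bonded directly to C3, an atom that changes its bonds, and in the ring of the right-hand side that atom lies next to N4 and C6.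

Only the kind of energy changes; level and medium stay B3LYP-D3(BJ)/def2-SVP and the gas phase; structures are not part of the comparison: reactants and products are those of B3LYP-D3(BJ)/def2-SVP, and so are the harmonic frequencies; one definition serves both members: right-hand side less left-hand side, taken between the separate, relaxed molecules of the two sides; a difference of 1.0 kcal/mol or less is too close to call; above that, the lower reaction energy is the more negative or less positive one; free energy is meant at 298.15 K, with each molecule as an ideal gas at 1 atm; both reactions join two molecules into one; the entropy lost with the free motion of two molecules enters only the free energy, with a plus sign.

The reaction energies in electronic energy are -62.7 kcal/mol (the methyl member) and -45.5 kcal/mol (the acetyl member), so that the methyl member lies 17.2 kcal/mol lower.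

In free energy the methyl member shows a reaction energy of -44.2 kcal/mol, the acetyl member one of -28.7 kcal/mol, so that the methyl member lies 15.5 kcal/mol lower.

Run the acetyl member's reaction forwards and the methyl member's backwards, on paper: the energy of that exchange is the acetyl member's reaction energy less the methyl member's.

Between electronic energy and free energy the shifts in reaction energy are +18.5 kcal/mol for the methyl member, +16.8 kcal/mol for the acetyl member; the difference was +17.2 kcal/mol and becomes +15.5 kcal/mol: a change of 1.7 kcal/mol.

The count for this class covers 381 pairs built from 354 reactions: one reaction energy shifts by 18.6 kcal/mol and a pair's difference by 0.5 kcal/mol (median sizes); in eight pairs out of ten the difference changes by 1.0 kcal/mol at most; of 298 pairs with a lower member in electronic energy, that member is still the lower in free energy in 278, the other one in none, and the call is too close in 20; this pair was itself counted.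

On a further pair from this class, the difference in electronic energy is kept as the estimate in free energy, with 1.0 kcal/mol either way covering eight cases out of ten; in 278 of the 298 ranked pairs the lower member stays the same; for a single reaction energy the median shift is 18.6 kcal/mol, two times the difference's 0.5 kcal/mol or more; whether the harmonic treatment is right in itself, these counts do not say.

Carried over unchanged, this pair's difference would be off by 1.7 kcal/mol, outside the 1.0 kcal/mol allowed; and the methyl member keeps the lower reaction energy from electronic energy to free energy.

How often such an estimate holds was counted on some computed cases of the class; for further cases it may hold less often.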